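Read as drawn, the alcohols `FC(F)[CH2:7][OH:4]` and `C1CC1[CH2:7][OH:4]` differ in one group on C7: difluoromethyl in the one, cyclopropyl in the other. C7 also bears the hydroxyl oxygen O4, with H4 on it, and the hydrogen H7. The partner in both members is the ketone `C1C[C:3](=[O:2])C1`, with C3 doubly bonded to O2. The whole step is drawn as `FC(F)[CH2:7][OH:4].C1C[C:3](=[O:2])C1>>FC(F)[CH:7]=[O:4].C1C[CH:3]([OH:2])C1`. Each hydrogen leaves an atom of the alcohol and arrives at an atom of the ketone: H7 goes from C7 to C3, H4 from O4 to O2. Two bonds form, H7-C3 and H4-O2, and two break, H7-C7 and O4-H4; C7-O4 rises to a double bond and C3-O2 drops to a single bond. The varied group sits directly on C7, an atom that loses a bond, and next to O4, which loses H4.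

What does this one change do to the height of the barrier? Which of the four bonds differ between the two transition states, and which stay put? Where does each step end?

Here the level is ωB97M-V/def2-TZVP//B3LYP-D3(BJ)/def2-SVP in the gas phase, energies are told in electronic energy and a barrier is measured from the separated molecules, save where something else is named. From the difluoromethyl member to the cyclopropyl member the barrier in electronic energy above the separated molecules at ωB97M-V/def2-TZVP//B3LYP-D3(BJ)/def2-SVP in the gas phase goes down by 4.1 kcal/mol, from 34.6 kcal/mol to 30.5 kcal/mol.

Each saddle point now comes under inspection, bond by bond. The bond orders are of Wiberg's kind, in the IAO basis and the charges are IAO charges, at B3LYP-D3(BJ)/def2-SVP. The transition state is central in both members. The group stands on C7. The bond to ask about next is H7-C7, and with it H7-C3, the two bonds of the hydrogen in transit. H7-C7 and H7-C3 are about equally far along at the transition state of the difluoromethyl member. The cyclopropyl member brings all four bonds into one statement: H7-C3, H4-O2, H7-C7 and O4-H4 are about equally far along at the transition state of the cyclopropyl member. Set side by side, the two members are about the same in the share of its change in bond order that H7-C3 has made, the share of its change in bond order that H7-C7 has made, the charge on H7, the charge on O4, the charge on H4 and the charge on C3, all at the transition state.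

That leaves the other hydrogen, H4, and the bonds at O4 and O2. How far has O4-H4 gone, next door to the carbon with the group? The share of its change in bond order that O4-H4 has made at the transition state of the difluoromethyl member, 57%, is larger than that at the transition state of the cyclopropyl member, 49%. And H4-O2, on the side of the ketone? The share of its change in bond order that H4-O2 has made at the transition state of the cyclopropyl member, 49%, is smaller than that at the transition state of the difluoromethyl member, 57%. Within the difluoromethyl member, H4-O2 and O4-H4 are about equally far along at the transition state of the difluoromethyl member.

What charge sits on the carbon that bears the group? The charge on C7 at the transition state of the difluoromethyl member, 0.10 e, is more negative than that at the transition state of the cyclopropyl member, 0.15 e. At the ketone's oxygen O2 the two structures carry a charge of -0.45 e on O2 at the transition state of the difluoromethyl member and a charge of -0.47 e on O2 at the transition state of the cyclopropyl member.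

Where does each step end, once `OC1CCC1` and the carbonyl product, `O=CC(F)F` or `O=CC1CC1`, stand apart? The reaction energy in electronic energy between the separate, relaxed molecules of the two sides at ωB97M-V/def2-TZVP//B3LYP-D3(BJ)/def2-SVP in the gas phase for the cyclopropyl member, 1.9 kcal/mol, is lower than that for the difluoromethyl member, 12.7 kcal/mol.

One further reading of the two barriers remains. The barrier in electronic energy above the separated molecules at B3LYP-D3(BJ)/def2-SVP in the gas phase for the cyclopropyl member, 21.8 kcal/mol, is lower than that for the difluoromethyl member, 24.8 kcal/mol.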